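Question: for the ring opening `C=C[C@@H:1]1[CH-:5][N@+:9]1(C)N(C)N>>C=C/[CH:1]=[CH:5]\[N:9](C)N(C)N`, which bonds change, what does the saddle point look like, and how high is the barrier?

The reactant `C=C[C@@H:1]1[CH-:5][N@+:9]1(C)N(C)N` holds a ring of three atoms, C1, C5 and N9. C1 carries a vinyl group and one hydrogen. C5 carries one hydrogen and a formal negative charge. N9 carries a formal positive charge; outside the ring it bears a methyl group and a second nitrogen, which in turn bears a methyl group and an amino group. In the product `C=C/[CH:1]=[CH:5]\[N:9](C)N(C)N` there is no ring and no formal charge is drawn. N9 stays bonded to C5. Between the two drawings N9-C1 breaks. C5-C1 rises to a double bond, and this double bond stands next to the vinyl group, so the product holds a diene chain with an amine nitrogen at one of its carbons.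

From the structures alone the forecaster reasoned that the electron pair on C5 could push into the bond to C1 while N9 withdraws its bonding pair from C1. It reasoned that opening the small ring and cancelling the two charges would put the product well below the reactant. The breaking bond should then be only partly stretched at the saddle point. The forecaster argued that the vinyl group would help through the developing diene, and that the groups on N9 would make this nitrogen a willing leaving group. The forecaster thought that the carbanion at C5 has nothing else to stabilise it, so the reactant should lie high and the climb should be small.

Now the saddle point. How long is the breaking bond there? The calculation gives an N9-C1 distance of 1.83 Å at the transition state. On this length: the forecast of 2.05 Å for N9-C1 is 0.22 Å longer than the calculated value.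

How far have the bonds changed? A word on the measure used: bond orders are Wiberg bond orders in the IAO basis and charges are IAO charges, at B3LYP-D3(BJ)/def2-SVP on the data set's geometries. The calculation gives a bond order of 0.51 for N9-C1 at the transition state and a bond order of 1.22 for C5-C1. On the breaking bond's share: N9-C1 has made 44% of its change in bond order. On where the saddle point stands between the two sides: this is a central transition state. Where do the two ends of the breaking bond stand in charge? The calculation finds a charge of 0.03 e on C1 at the transition state and a charge of 0.01 e on N9.

Now the energies, with their convention: barriers are counted from the reactant as the data set optimised it on its own; unless something else is named they are given in electronic energy, in the gas phase, at B3LYP-D3/TZVP. The energies are the RGD1 data set's own, at B3LYP-D3/TZVP; the set assigned the saddle point to this reaction with a trained classifier and reports no path followed from it at a DFT level; bond orders and charges are ours, at B3LYP-D3(BJ)/def2-SVP on the data set's geometries. For the opening the calculation gives a barrier in electronic energy at B3LYP-D3/TZVP in the gas phase (above the reactant as the data set optimised it on its own) that comes to 10.2 kcal/mol. On the barrier: the blind forecast of 12.0 kcal/mol for the barrier in electronic energy at B3LYP-D3/TZVP in the gas phase (above the reactant as the data set optimised it on its own) lies 1.8 kcal/mol over the calculated value and counts as a hit. How do the two sides compare? The calculation gives a reaction energy in electronic energy at B3LYP-D3/TZVP in the gas phase (between the molecules of the two sides, each as the data set optimised it on its own) that comes to -68.0 kcal/mol. For closing the ring again the calculation gives a 78.2 kcal/mol reverse barrier in electronic energy at B3LYP-D3/TZVP in the gas phase (above the product as the data set optimised it on its own).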